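Question: in the step `C1CC([C@H]([C@@]2(COC(=O)[C@@]34[C@H](OC(=O)/[CH:9]=[CH:7]/c5ccco5)[C@H](C(C4=O)=C)CC[C@@H]23)C=1)C=O)(C)C.[cH:6]1[cH:4][cH:5]o[cH:8]1>>[C@@H]12CC[C@@H]3[C@@](C(=O)OC[C@@]43C=CCC([C@H]4C=O)(C)C)([C@@H]1OC(=O)[C@@H:9]1[C@H:8]3O[C@@H:5]([C@H:7]1c1ccco1)[CH:4]=[CH:6]3)C(=O)C2=C`, between the substrate and the furan, what is the barrier, and how long are C7-C5 and C9-C8 at the saddle point?

The forecaster reasoned that the furan should be a poor reaction partner because its ring would give up stabilisation on reaction. The forecaster judged that a single ester group would give the alkene between C7 and C9 only limited activation. The furyl ring on C7 was thought to donate electron density into that alkene, and that conjugation should be partly lost on reaction. Both effects were expected to raise the barrier. The forecaster argued that dispersion contact between the large substrate and the incoming furan would work against them. It reasoned that an electronic barrier would carry no entropy penalty. The forecaster concluded with a single guess for the barrier from this balance.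

For the lengths, the forecaster reasoned that the ester would polarise the alkene and make C7 the electrophilic end. C9 was thought to take up developing negative charge as an enolate-like centre. C7-C5 was therefore expected to be shorter than C9-C8 in the transition structure. The forecaster reasoned that the furyl group on C7 would oppose this effect through reduced electrophilicity.

In kind, the step is a Diels-Alder reaction.

The coordinates and energies were computed with OrbMol v2, which is a neural network potential. The potential imitates ωB97M-V/def2-TZVPD. A small network taught on related steps at the potential's target DFT level corrected geometries and energies alike.

Barriers count from the separate molecules, in gas-phase electronic energy.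

The calculation finds a barrier that comes to 19.1 kcal/mol. The blind guess of 20.0 kcal/mol for the barrier lay 0.9 kcal/mol too high. The overall energy balance of the step comes to a reaction energy of -11.5 kcal/mol between the separated, relaxed molecules of the two sides. A single starting conformer lies behind the barrier.

Now the bonds. Between the two drawn sides, C7-C5 and C9-C8 form, C9-C7 becomes single, C5-C4 and C6-C8 drop to single bonds, and C4-C6 turns into a double bond. In the product the furan oxygen bridges C5 and C8.

Wiberg bond orders and charges are those of GFN2-xTB. The furan ring shows a bond order of 1.29 for C5-C4 at the saddle point, a bond order of 1.57 for C4-C6 and a bond order of 1.30 for C6-C8. The alkene of the substrate shows a bond order of 1.37 for C9-C7. The new bonds show a bond order of 0.40 for C7-C5 and a bond order of 0.35 for C9-C8.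

Turning to lengths, the optimised structures have a C7-C5 separation of 1.56 Å at the product end of the path and a C7-C5 distance of 2.05 Å at the saddle point. The guess of 2.14 Å for C7-C5 ended up 0.09 Å too long. The other new bond shows a C9-C8 separation of 1.56 Å at the end of the path and a C9-C8 distance of 2.13 Å at the saddle. The guess of 2.27 Å for C9-C8 ended up 0.14 Å too long.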